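Let us put both partners on the board, `C[CH:3]=[C:9]=O` and `CC(C)(C)[CH:1]=[O:2]`, and read off what hangs on each reacting atom. In the ketene C3 carries a methyl group and one hydrogen, and it is double-bonded to C9. C9 is double-bonded to an oxygen as well, so it is the middle atom of two cumulated double bonds. In the aldehyde C1 carries a tert-butyl group and one hydrogen, and it is double-bonded to O2. The whole change on the board is `C[CH:3]=[C:9]=O.CC(C)(C)[CH:1]=[O:2]>>CC(C)(C)[C@@H:1]1[C@@H:3](C)[C:9](=O)[O:2]1`. The product, `C[C@H:3]1[C:9](=O)[O:2][C@@H:1]1C(C)(C)C`, holds a four-membered ring. Reading round that ring we meet C1, C3, C9 and O2, with the carbonyl oxygen still on C9, the methyl group on C3 and the tert-butyl group on C1. C3-C1 and C9-O2 are the new bonds. C3-C9 drops to a single bond, and C1-O2 drops to a single bond.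

What might we make of this from the structures alone? The forecaster reasoned that C9 should be strongly electrophilic because it carries the positive end of both polarized double bonds. The aldehyde oxygen O2 should then be the natural nucleophile toward C9 through its lone pairs. The forecaster expected C9-O2 to form first, and it expected C3-C1 to close only as the ring shuts. The forecaster pictured a path in two stages, with oxygen addition at C9 and then ring closure at C3-C1. The forecaster judged that C9-O2 would be fairly developed at the transition state and that C3-C1 would still be long. The forecaster concluded that the geometry would sit about midway overall. The forecaster argued that a neutral addition building up charge separation should not come easily, and that the tert-butyl group on C1 would add to the cost. It thought that the carbonyl of the aldehyde would give no strong push toward the second bond.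

Let us turn to the calculation. Unless something else is named, an energy here is an electronic energy at B3LYP-D3(BJ)/def2-SVP in the gas phase, and a barrier is counted from the complex of the two partners. By bond order is meant the Wiberg bond order in the IAO basis, by charge the IAO charge.

What we watch along the path are the distances and bond orders of the two new bonds. We begin near the reactant end, where at 3% of the stretch of the path in which the bonds change the electronic energy at B3LYP-D3(BJ)/def2-SVP in the gas phase is 12.8 kcal/mol above the complex of the two partners, with C3-C1 at 2.73 Å (bond order 0.04), C9-O2 at 2.24 Å (0.09).

Next we look at the top of the climb. The saddle point gives a barrier in electronic energy above the complex of the two partners at B3LYP-D3(BJ)/def2-SVP in the gas phase that comes to 24.5 kcal/mol. Beside it we set a barrier in electronic energy above the complex of the two partners at ωB97M-V/def2-TZVP//B3LYP-D3(BJ)/def2-SVP in the gas phase that comes to 26.5 kcal/mol. On the height of the climb: the blind forecast of 32.0 kcal/mol for the barrier in electronic energy above the complex of the two partners at B3LYP-D3(BJ)/def2-SVP in the gas phase came out 7.5 kcal/mol too high.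

Where on the stretch does that saddle point stand? The transition state lies at 36% of the stretch of the path in which the bonds change. The blind forecast that the transition state would be central holds: judged by how far the bond changes have come, the transition state is central.

Now the two new bonds: do they change together or one after the other? C3-C1 reaches half of its change at 47% of the stretch of the path in which the bonds change, and C9-O2 reaches half of its change at 36% of that stretch. As for their sequence, the blind forecast that C9-O2 would change before C3-C1 along the path has the numbers leaning its way: they put C9-O2 ahead, though not by enough on every measure for a firm call.

We finish close to the product end of the stretch, where at 98% of the stretch of the path in which the bonds change the electronic energy at B3LYP-D3(BJ)/def2-SVP in the gas phase is 9.0 kcal/mol below the complex of the two partners, with C3-C1 at 1.65 Å (bond order 0.93), C9-O2 at 1.38 Å (0.99). For the path as a whole, the blind forecast that the path would run in two stages does not hold: the path runs in one stage.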